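I take the drawing as it stands: `C[Si](C)(C)C[B@@H-:5](C)[N+:2](C)=[CH2:9]>>C[Si](C)(C)C[B:5](C)[N:2](C)[CH3:9]`. I start on the left. B5 is four-coordinate and bears the formal minus charge. Its four partners are H5, a methyl group, a trimethylsilylmethyl group and N2. The silicon carries three methyl groups, and a methylene carbon links the silicon to B5. N2 bears the formal plus charge. It holds a methyl group, the bond to B5 and a double bond to C9. C9 is a methylene end with two hydrogens of its own. So the left side is one molecule with its two formal charges on neighbouring atoms.

Now the right side. B5 is three-coordinate and has no formal charge. N2 has no formal charge either. C9 carries three hydrogens, and H5 is one of them. N2 now holds two methyl groups beside B5. The methyl group on B5 and the trimethylsilylmethyl group are drawn alike on both sides.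

I can name the drawn changes. H5-C9 forms. B5-H5 breaks. C9-N2 drops to a single bond. H5 is the atom that changes partner. I commit to that reading.

The step drawn here, read from left to right, is a hydride shift from boron to carbon in the Lewis adduct of a borane and an imine. The step starts from the Lewis adduct of the borane and the imine, and the B-N bond stays; the saddle point and the path are computed here for that adduct alone, in the gas phase.

I fix the terms now: unless the sentence names something else, read every energy as electronic energy at B3LYP-D3(BJ)/def2-SVP in the gas phase and every barrier as measured from the minimum at the reactant end of the path. One more term: bond orders are Wiberg bond orders in the IAO basis and charges are IAO charges. The path runs in one stage.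

I watch H5 and its two partners, B5 and C9. In the calculation, at 2% of the stretch of the path in which the bonds change, the electronic energy at B3LYP-D3(BJ)/def2-SVP in the gas phase is 24.2 kcal/mol above the minimum at the reactant end of the path, with H5-C9 at 2.12 Å (bond order 0.04), B5-H5 at 1.24 Å (0.87).

Where does the transition state lie? 21% of the stretch of the path in which the bonds change lies before the transition state.

How high is the barrier there? The step has a barrier that comes to 25.1 kcal/mol above the minimum at the reactant end of the path, in electronic energy at B3LYP-D3(BJ)/def2-SVP in the gas phase. Beside it stands a barrier that comes to 24.5 kcal/mol above the minimum at the reactant end of the path, in electronic energy at ωB97M-V/def2-TZVP//B3LYP-D3(BJ)/def2-SVP in the gas phase.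

How far along are the forming and breaking bonds at the transition state? At the transition state the two forming and breaking bonds stand, on average, at 14% of their change in bond order; under 40% counts as early and over 60% as late, so it is early; the per cent of the stretch measures something else, the place on the way.

I return to B5-H5 and H5-C9. At 48% of the stretch of the path in which the bonds change, the electronic energy at B3LYP-D3(BJ)/def2-SVP in the gas phase is 20.5 kcal/mol above the minimum at the reactant end of the path, with H5-C9 at 1.51 Å (bond order 0.36), B5-H5 at 1.36 Å (0.49). The path goes on beyond the point at 48% of that stretch: the energy there is still 61.2 kcal/mol above the minimum at the product end of the path. The step carries a reaction energy of -40.7 kcal/mol between the minima at the two ends of the path, in electronic energy at B3LYP-D3(BJ)/def2-SVP in the gas phase.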